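What the drawings show: in `C/[N:3]=[CH:5]/C1CCC1` the nitrogen N3 carries a methyl group and the imine carbon C5 carries a cyclobutyl group, and in `C/[N:3]=[CH:5]/C1OCCO1` the same C5 carries a 1,3-dioxolan-2-yl group while N3 keeps its methyl. The diene `[CH2:7]=[CH:4][CH:8]=[CH2:6]` ends in two methylene carbons, C7 and C6. The cyclobutyl case as drawn: `[CH2:7]=[CH:4][CH:8]=[CH2:6].C/[N:3]=[CH:5]/C1CCC1>>C[N:3]1[CH2:6][CH:8]=[CH:4][CH2:7][C@H:5]1C1CCC1`. As drawn, C7-C5 and C6-N3 form, C5-N3 drops to a single bond, C7-C4 and C8-C6 each drop to a single bond, and C4-C8 rises to a double bond. The product has a new ring of six atoms, with the varied group on C5 right beside N3.

The change sits directly on C5, an atom that gains a bond. The cyclobutyl group attaches through a carbon of a four-membered all-carbon ring. The 1,3-dioxolan-2-yl group attaches through a ring carbon bearing two oxygens.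

The forecaster reasoned that the comparison would turn mostly on electronic influence. The cyclobutyl ring was expected to release electron density and to raise the imine's empty orbital. The acetal carbon should withdraw electron density from C5 and lower that orbital. The forecaster concluded that C7 should approach C5 more favourably and that the 1,3-dioxolan-2-yl member would have the lower barrier. The forecaster judged that the effect would be attenuated by one bond and guessed a figure for the gap.

The level is ωB97M-V/def2-TZVP//B3LYP-D3(BJ)/def2-SVP in the gas phase, the energies are given in electronic energy and a barrier is counted from the separated molecules, unless something else is named. On the direction of the effect, the blind forecast that the 1,3-dioxolan-2-yl member would have the lower barrier holds: the barrier in electronic energy above the separated molecules at ωB97M-V/def2-TZVP//B3LYP-D3(BJ)/def2-SVP in the gas phase for the 1,3-dioxolan-2-yl member, 21.6 kcal/mol, is lower than that for the cyclobutyl member, 23.4 kcal/mol. The blind forecast of 1.5 kcal/mol for the gap by which the 1,3-dioxolan-2-yl member would lie below the other, both barriers taken in electronic energy above the separated molecules at ωB97M-V/def2-TZVP//B3LYP-D3(BJ)/def2-SVP in the gas phase, came out 0.3 kcal/mol too small, which counts as a hit. In the calculation, the barrier in electronic energy above the separated molecules at ωB97M-V/def2-TZVP//B3LYP-D3(BJ)/def2-SVP in the gas phase of the cyclobutyl member lies 1.8 kcal/mol above that of the 1,3-dioxolan-2-yl member.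

Now each saddle point. The group stands on C5. The bond to look at then is C7-C5, the one that closes on that carbon. C7-C5 at the transition state of the 1,3-dioxolan-2-yl member, 2.28 Å, is shorter than that bond at the transition state of the cyclobutyl member, 2.50 Å. The other new bond closes on N3, the neighbour of C5. C6-N3 at the transition state of the cyclobutyl member, 1.90 Å, is shorter than that bond at the transition state of the 1,3-dioxolan-2-yl member, 2.05 Å.

For how far the bonds have come, a convention: the bond orders are of Wiberg's kind, in the IAO basis, at B3LYP-D3(BJ)/def2-SVP. Inside the cyclobutyl member, at the transition state of the cyclobutyl member, C7-C5 is less advanced than C6-N3. Across the pair, the mean share of their change in bond order that the two forming bonds have made at the transition state of the 1,3-dioxolan-2-yl member, 38%, and that at the transition state of the cyclobutyl member, 38%, are about the same. On how evenly the two bonds change, the synchronicity at the transition state of the 1,3-dioxolan-2-yl member, 0.90, is larger than that at the transition state of the cyclobutyl member, 0.68. As for the position on the path, the transition state is early in both members.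

Where the step ends: the reaction energy in electronic energy between the separate, relaxed molecules of the two sides at ωB97M-V/def2-TZVP//B3LYP-D3(BJ)/def2-SVP in the gas phase for the cyclobutyl member, -32.7 kcal/mol, is higher than that for the 1,3-dioxolan-2-yl member, -35.5 kcal/mol. Alongside the barriers above stands a second pair, where the barrier in electronic energy above the separated molecules at B3LYP-D3(BJ)/def2-SVP in the gas phase for the 1,3-dioxolan-2-yl member, 13.6 kcal/mol, is lower than that for the cyclobutyl member, 18.0 kcal/mol.

And the C7-C5 distance at the transition state, how does it go with the barrier?

In this pair the lower barrier in electronic energy above the separated molecules at ωB97M-V/def2-TZVP//B3LYP-D3(BJ)/def2-SVP in the gas phase goes with the shorter C7-C5 distance at the transition state.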